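`CC(=O)[C:3]#[N+:1][O-:4].O=[N+]([O-])/[CH:7]=[CH:6]/C1CC1`

Look at the two molecules on the board. On seeing them, the forecaster thought of a three-atom unit adding across a carbon-carbon double bond. Read the drawing with me before we follow that thought. One molecule carries an acetyl group on C3, and C3 is joined to N1, which is joined to O4. The other carries a nitro group on C7 and a cyclopropyl ring on C6. To fix the names, partner A is `CC(=O)[C:3]#[N+:1][O-:4]`, which bears N1, C3 and O4, and partner B is `O=[N+]([O-])/[CH:7]=[CH:6]/C1CC1`, which bears C6 and C7. C3-C6 forms and O4-C7 forms, and the product holds a ring of five atoms.

What did the forecaster make of this? The forecaster reasoned that both molecules carry groups that pull electrons away, and that the interaction between them would therefore be weak. The forecaster argued that the carbon end of the three-atom unit has the bigger orbital coefficient, so that the carbon-carbon contact should be the tighter of the two at the saddle point. The oxygen end was expected to stay further out. For the height of the climb, the forecaster judged both molecules to be reactive. It reasoned that the acetyl group would add something to the cost, and that the cyclopropyl group would add something as well. With both new contacts still long, the forecaster concluded that the saddle point would come early on the path.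

Now to the calculation, and geometry comes before energy. How close is the carbon end? The optimised saddle point has C3-C6 measuring 2.09 Å at the transition state, and the forecast of 2.20 Å for C3-C6 came out 0.11 Å too long, which counts as a hit. And the oxygen end? There you find O4-C7 measuring 2.40 Å; on this distance, the forecast of 2.52 Å for O4-C7 came out 0.12 Å too long, which counts as a hit. For scale, the finished ring has C3-C6 measuring 1.51 Å at the product end of the path and O4-C7 measuring 1.40 Å.

How far have the bonds themselves come? A word on definitions: bond orders are Wiberg bond orders in the IAO basis and charges are IAO charges, at B3LYP-D3(BJ)/def2-SVP. In the calculation, C3-C6 has made 35% of its change in bond order at the transition state, while O4-C7 has made 19% of its change in bond order. Over the pair, the two forming bonds have made 27% of their change in bond order on average. As to where the saddle point sits on the path, the blind forecast that the transition state would be early holds: the saddle point is early.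

That leaves the energy, and you need the convention for it: the level is M06-2X/def2-TZVP//B3LYP-D3(BJ)/def2-SVP in the gas phase and the energies are given in electronic energy, unless something else is named; a barrier is counted from the complex of the two partners. What does it cost to bring the two molecules into shape? The 19.6 kcal/mol of electronic energy to distort partner A, the 6.7 kcal/mol of electronic energy to distort partner B and the electronic interaction energy of -20.2 kcal/mol between them add up to the barrier of 6.1 kcal/mol in electronic energy above the separated molecules at B3LYP-D3(BJ)/def2-SVP in the gas phase. How high is the climb that you were waiting for? The computed climb is a barrier in electronic energy above the complex of the two partners at M06-2X/def2-TZVP//B3LYP-D3(BJ)/def2-SVP in the gas phase that comes to 22.6 kcal/mol. The blind forecast of 13.0 kcal/mol for the barrier in electronic energy above the complex of the two partners at M06-2X/def2-TZVP//B3LYP-D3(BJ)/def2-SVP in the gas phase came out 9.6 kcal/mol too low.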